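`CC(=O)[N-:3][N+:4](C)=[CH2:8].C[C:7]#[CH:1]`

If C8-C7 and N3-C1 have to be made in `CC(=O)[N-:3][N+:4](C)=[CH2:8].C[C:7]#[CH:1]>>CC(=O)[N:3]1[N:4](C)[CH2:8][C:7](C)=[CH:1]1`, what has to give way on the other side?

The step drawn here, read from left to right, is a 1,3-dipolar cycloaddition of an azomethine imine to an alkyne.

Take the two sides in turn. The left side holds two molecules. The azomethine imine `CC(=O)[N-:3][N+:4](C)=[CH2:8]` is an open chain of C8, N4 and N3: C8 is a methylene carbon joined to N4 by a double bond, N4 carries a methyl group and the formal positive charge, and N3 carries an acetyl group and the formal negative charge. The alkyne `C[C:7]#[CH:1]` has C7 and C1 joined by a triple bond; C7 carries a methyl group and C1 a hydrogen. The right side holds one molecule, `CC(=O)[N:3]1[N:4](C)[CH2:8][C:7](C)=[CH:1]1`, a five-membered ring with no formal charge.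

Two bonds form: C8-C7 joins the methylene carbon to the methyl-bearing alkyne carbon, and N3-C1 joins the acetyl-bearing nitrogen to the alkyne carbon with the hydrogen. No bond breaks outright. C8-N4 drops to a single bond. C7-C1, triple on the left, is a double bond on the right.

In this class two molecules become one; the two reaction energies told here are taken between the separate, relaxed molecules of the two sides, as the product side's energy less the reactant side's; energies, geometries and harmonic frequencies alike come from B3LYP-D3(BJ)/def2-SVP, gas phase. This step has an electronic reaction energy of -63.5 kcal/mol; with zero-point energy it stands at -58.8 kcal/mol: a correction of +4.7 kcal/mol. The correction is a change in zero-point energy, the energy that every vibration keeps even at absolute zero: two molecules end as one, so free motion has turned into further vibrations, and the product side holds more zero-point energy. Taking every class together, over 22,029 computed steps in which two molecules become one, none larger than 28 non-hydrogen atoms, around a median of +4.5 kcal/mol, four in five of the corrections lie from +3.4 kcal/mol to +5.6 kcal/mol; where no class is known, add 4.5 kcal/mol to the electronic reaction energy and keep a margin of 1.1 kcal/mol. That count is mostly of cycloadditions, though, and a whole class of any kind can lie outside its margin. The 137 steps counted for this class have their median correction at +4.4 kcal/mol, and four in five of the corrections lie between +4.0 kcal/mol and +4.7 kcal/mol; the step told here stands at the upper end of that range. For a further step of the class: add 4.4 kcal/mol to its electronic reaction energy to obtain the one with zero-point energy; margin 0.4 kcal/mol, that range's farthest reach from its median; neither margin says how accurate a reaction energy is at this level: each measures the spread of the correction. Here the rule by the count of molecules yields -59.0 kcal/mol and the calculation -58.8 kcal/mol: a gap of 0.2 kcal/mol, inside that rule's margin of 1.1 kcal/mol. Worked with the class's median, -63.5 kcal/mol plus 4.4 kcal/mol comes to -59.1 kcal/mol, 0.3 kcal/mol from the computed -58.8 kcal/mol, inside the class's margin of 0.4 kcal/mol; here the coarser rule comes nearer.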